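Look at `[H]/N=[C:3](\[O:1][CH3:5])[N:2](C)[C:9](C)=O` with me and read off what sits around the reacting atoms. C3 is the central carbon: it carries an imine nitrogen with its hydrogen, the oxygen O1 and the nitrogen N2. O1 leads on to the methyl carbon C5, and H5 is one of the hydrogens on C5. N2 bears a methyl group and the acetyl carbon C9, which has its own methyl group and a carbonyl oxygen.

What has to happen to reach `[CH2:5]=[O:1]`, `C[N:2]=[C:3]=N` and `C[CH:9]=O`? Follow the hydrogen. C5-H5 breaks and C9-H5 forms, so H5 ends up as the aldehyde hydrogen of the acetyl fragment. C3-O1 breaks, which sets O1 and C5 free as one fragment, and C5-O1 rises to a double bond. N2-C9 breaks, which releases the acetyl carbon, and N2-C3 rises to a double bond. One molecule goes in and three come out.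

How are these atoms arranged at the saddle point? Count them round: H5, C5, O1, C3, N2, C9 and back to H5. The reacting atoms form a ring of six atoms there.

Now you need an energy, and you need its convention: what follows is electronic energy at B3LYP-D3(BJ)/def2-SVP in the gas phase wherever nothing else is named, with each barrier counted from the minimum at the reactant end of the path. The saddle point and the minima on both sides were optimised at that level, and each other level is a single point on those structures. How much does the barrier move when you change the level? Which way does it move?

Take the level with the nearest name to begin with. The calculation gives this result: going from B3LYP-D3(BJ)/def2-SVP to B3LYP/def2-SVP//B3LYP-D3(BJ)/def2-SVP, in electronic energy in the gas phase, moves the barrier, counted from the minimum at the reactant end of the path, by 0.2 kcal/mol, which counts as about the same. Next, change both the functional and the basis set. Here the calculation finds that going from B3LYP-D3(BJ)/def2-SVP to ωB97M-V/def2-TZVP//B3LYP-D3(BJ)/def2-SVP, in electronic energy in the gas phase, raises the barrier, counted from the minimum at the reactant end of the path, by 7.9 kcal/mol.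

How high, then, is the barrier itself at each of the three levels? According to the calculations, the barrier in electronic energy above the minimum at the reactant end of the path in the gas phase, always with the saddle point and the minima on both sides as optimised at B3LYP-D3(BJ)/def2-SVP, comes to 76.3 kcal/mol at B3LYP-D3(BJ)/def2-SVP, 76.5 kcal/mol at B3LYP/def2-SVP and 84.2 kcal/mol at ωB97M-V/def2-TZVP.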